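Which way round does `O=C=C(F)F` add across the triple bond of `CC#CCCC`, and what barrier belongs to each orientation?

In `O=[C:3]=[C:1](F)F`, C3 is the carbonyl carbon, doubly bonded to oxygen on one side and to C1 on the other, and C1 carries two fluorine atoms. In `CCC[C:6]#[C:8]C`, a triple bond joins C6 and C8; C6 carries a propyl chain and C8 carries a methyl group. The heavier-group carbon is C6 and the lighter-group carbon is C8. Neither carbon of the triple bond holds a hydrogen atom.

Two bonds must form, and the four reacting carbons can pair in two ways. The heavier-group carbon to carbonyl carbon path is drawn `O=[C:3]=[C:1](F)F.CCC[C:6]#[C:8]C>>CCC[C:6]1=[C:8](C)[C:1](F)(F)[C:3]1=O`: C3-C6 and C1-C8 form. The lighter-group carbon to carbonyl carbon path is drawn `O=[C:3]=[C:1](F)F.CCC[C:6]#[C:8]C>>CCC[C:6]1=[C:8](C)[C:3](=O)[C:1]1(F)F`: C3-C8 and C1-C6 form. On both paths C1-C3 drops to a single bond, and C6-C8 is drawn as a double bond in the product. Each product holds a four-membered ring. In `CCC[C:6]1=[C:8](C)[C:1](F)(F)[C:3]1=O`, the carbonyl carbon C3 is bonded to C6, the carbon with the propyl chain, and C1 is bonded to C8, the carbon with the methyl group. In `CCC[C:6]1=[C:8](C)[C:3](=O)[C:1]1(F)F`, C3 is bonded to C8 and C1 is bonded to C6.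

The open questions are these. What does each transition state look like, how high is each barrier, and do the two product sides differ in reaction energy?

For the progress of the new bonds, the bond orders are of Wiberg's kind, in the IAO basis, at B3LYP-D3(BJ)/def2-SVP. Take the pairing of C3 with C6. The optimised structure has 2.75 Å for C1-C8 and 1.93 Å for C3-C6 at the transition state of the heavier-group carbon to carbonyl carbon path. Which of the two new bonds has come further? At the transition state of the heavier-group carbon to carbonyl carbon path, C3-C6 is further along than C1-C8.

Now take the pairing of C3 with C8. Here the optimised structure has 2.74 Å for C1-C6 and 1.95 Å for C3-C8 at the transition state of the lighter-group carbon to carbonyl carbon path. Which bond has come further on this path? At the transition state of the lighter-group carbon to carbonyl carbon path, C1-C6 is less advanced than C3-C8.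

Next come the heights of the two barriers, both counted from the same pair of separated molecules. Energies are given in electronic energy at ωB97M-V/def2-TZVP//B3LYP-D3(BJ)/def2-SVP in the gas phase and a barrier is counted from the separated molecules, unless something else is named. Going from the heavier-group carbon to carbonyl carbon path to the lighter-group carbon to carbonyl carbon path lowers the barrier in electronic energy above the separated molecules at ωB97M-V/def2-TZVP//B3LYP-D3(BJ)/def2-SVP in the gas phase by 1.5 kcal/mol, from 3.4 kcal/mol to 1.9 kcal/mol. On the question set at the start, the lighter-group carbon to carbonyl carbon path is favoured over the heavier-group carbon to carbonyl carbon path, of the paths computed.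

What sets the two transition states apart? Consider the progress of the bonds at the saddle points. The two paths are about the same in the mean share of their change in bond order that the two forming bonds have made and the synchronicity, all at the transition state. And where do they stand on the reaction coordinate? The transition state is early in both paths.

Now the two product sides. The reaction energy in electronic energy between the separate, relaxed molecules of the two sides at ωB97M-V/def2-TZVP//B3LYP-D3(BJ)/def2-SVP in the gas phase on the heavier-group carbon to carbonyl carbon path, -75.9 kcal/mol, and that on the lighter-group carbon to carbonyl carbon path, -75.9 kcal/mol, are about the same.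

One question remains: how do the two barriers look at the level of the geometries? There, the barrier in electronic energy above the separated molecules at B3LYP-D3(BJ)/def2-SVP in the gas phase on the lighter-group carbon to carbonyl carbon path, -2.4 kcal/mol, is lower than that on the heavier-group carbon to carbonyl carbon path, -0.7 kcal/mol.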